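Four bonds to hydrogen are at stake in `c1cc([C:2]2=[CH:3][CH:6]=[CH:9][CH2:12][CH2:11]2)ccn1.Cl[C:13]#[CH:7]>>c1cc(-[c:2]2[cH:11][cH:12][cH:9][cH:6][cH:3]2)ccn1.Cl[CH:13]=[CH2:7]`: H12-C7 and H11-C13 form, while H12-C12 and C11-H11 break. The step drawn here, read from left to right, is a transfer of two hydrogens from a cyclohexadiene to an alkyne, drawn as one step. The two hydrogens leave the neighbouring ring carbons C11 and C12 and arrive on the two carbons of the alkyne: the former H11 on C13, which carries the chlorine, and the former H12 on C7. C2 carries the pyridine ring. As drawn, the triple bond C7-C13 ends as a double bond. The six-membered carbon ring ends as a benzene ring, and the alkyne ends as an alkene that keeps its chlorine.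

How high is the saddle point between these two ends? And is that height one number, or does it depend on the kind of energy in which it is counted? Here the level is ωB97M-V/def2-TZVP//B3LYP-D3(BJ)/def2-SVP in the gas phase, energies are told in electronic energy and a barrier is measured from the separated molecules, save where something else is named. The saddle point of this step has a 32.0 kcal/mol barrier above the separated molecules, in electronic energy at ωB97M-V/def2-TZVP//B3LYP-D3(BJ)/def2-SVP in the gas phase. The next term to bring in is the zero-point energy of the vibrations. With it, the step has a 29.2 kcal/mol barrier above the separated molecules, in electronic energy with zero-point energy at ωB97M-V/def2-TZVP//B3LYP-D3(BJ)/def2-SVP in the gas phase. Thermal corrections then lead on to the enthalpy. The calculation assigns the step a 28.6 kcal/mol barrier above the separated molecules, in enthalpy at ωB97M-V/def2-TZVP//B3LYP-D3(BJ)/def2-SVP in the gas phase.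

The free energy of activation is the difference in Gibbs free energy between the transition state and the separated reactants at a given temperature and standard state. Two choices remain within it: the treatment of the low modes and the standard state. The harmonic treatment opens the comparison. Here the step has a 39.9 kcal/mol barrier above the separated molecules, in free energy (harmonic, 1 atm) at ωB97M-V/def2-TZVP//B3LYP-D3(BJ)/def2-SVP in the gas phase. The other standard state gives a 38.0 kcal/mol barrier above the separated molecules, in free energy (harmonic, 1 M) at ωB97M-V/def2-TZVP//B3LYP-D3(BJ)/def2-SVP in the gas phase. The low modes are the next choice to vary. Their separate treatment gives the step a 40.7 kcal/mol barrier above the separated molecules, in free energy (low modes after Grimme, 1 atm) at ωB97M-V/def2-TZVP//B3LYP-D3(BJ)/def2-SVP in the gas phase. With the other standard state, the calculation arrives at a 38.8 kcal/mol barrier above the separated molecules, in free energy (low modes after Grimme, 1 M) at ωB97M-V/def2-TZVP//B3LYP-D3(BJ)/def2-SVP in the gas phase.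

Where does the step lead once the saddle point is passed? The step has a reaction energy of -58.7 kcal/mol between the minima at the two ends of the path, in electronic energy at ωB97M-V/def2-TZVP//B3LYP-D3(BJ)/def2-SVP in the gas phase. The same step has a reaction energy of -62.2 kcal/mol between the minima at the two ends of the path, in electronic energy at B3LYP-D3(BJ)/def2-SVP in the gas phase.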